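Here is the step as drawn: `c12ncccc2[c:2]([O-:7])c(C(Nc2ccc(nc2)OC)=O)c(n1-c1ccccc1)=O.C[CH2:1][Br:5]>>N(c1ccc(nc1)OC)C(c1[c:2](c2cccnc2n(-c2ccccc2)c1=O)[O:7][CH2:1]C)=O.[Br-:5]`. On the left, O7 carries the negative charge and sits on the ring carbon C2. One neighbour of C2 is the ring carbon bearing the amide group, whose nitrogen carries the methoxypyridine. The other neighbour is a fusion carbon shared with the pyridine ring. The partner is plain: C1 in the bromoethane carries a methyl group, two hydrogens and Br5. On the right, O7 is joined to C1, and Br5 stands alone as bromide. The new bond is O7-C1, and C1-Br5 breaks. As drawn, the step is a displacement of halide from an alkyl halide by an aryloxide.

Anyone reading a computed result for this wants one number to write in the notebook. How high does the barrier lie? What kind of energy is that number, and from where is it counted?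

One convention comes first: the measure is gas-phase electronic energy, from the isolated molecules, unless said otherwise. Behind the geometries and energies stands a neural network potential named OrbMol v2. On that footing this step has a barrier that comes to 11.5 kcal/mol above the isolated molecules, in electronic energy. A single initial conformer lies behind the barrier.

Now the kind of energy. In the treatment of low modes after Grimme, each vibration's entropy lies between that of a harmonic oscillator and that of a free rotor, the softer the vibration the closer to the rotor, while zero-point energy and enthalpy stay harmonic. With that treatment in place, on the scale of free energy (low modes after Grimme, 1 atm and 298 K), the barrier from the separated molecules lies 14.1 kcal/mol higher than in electronic energy. The same saddle point then carries a barrier that comes to 25.6 kcal/mol above the isolated molecules, in free energy.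

And where does the count begin? Two molecules that react offer two zeros: apart from each other, or paired up before reaction. Taking the pair, the calculation shows a barrier that comes to 23.3 kcal/mol above the complex of both partners, in electronic energy. For the bond-making step on the page, counting from the two partners' complex instead of the isolated molecules adds 11.8 kcal/mol to the electronic barrier. The free-energy figure for the pair is a barrier that comes to 24.7 kcal/mol above the two partners' complex, in free energy. The potential approximates ωB97M-V in def2-TZVPD.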